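`CC(=O)[CH:3]=[N+:2]=[N-:1].C[C:9](C1CC1)=[CH2:8]`

The bonds of this step change in a ring of five reacting atoms at the saddle point, C3, N2, N1, C8 and C9: `CC(=O)[CH:3]=[N+:2]=[N-:1].C[C:9](C1CC1)=[CH2:8]>>CC(=O)[C@H:3]1[N:2]=[N:1][CH2:8][C@@:9]1(C)C1CC1`.

The step drawn here, read from left to right, is a 1,3-dipolar cycloaddition of a diazo compound to an alkene.

What is the diazo compound? `CC(=O)[CH:3]=[N+:2]=[N-:1]` holds a chain of three atoms, C3, N2 and N1, joined by two double bonds as drawn. N2 carries a formal positive charge and the terminal N1 a formal negative charge. C3 bears one hydrogen and an acetyl group, attached through its carbonyl carbon.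

What is the alkene? `[CH2:8]=[C:9](C)C1CC1` has its double bond between C9 and C8. C8 is a terminal methylene end with two hydrogens. C9 bears a methyl group and a cyclopropyl group, a three-membered ring attached through one of its carbons.

Which atoms of the two molecules are joined? The ends of the chain meet the ends of the double bond, C3 with C9 and N1 with C8. Two bonds form: C3-C9 and N1-C8.

What becomes of the bonds already present? C3-N2 drops to a single bond, and C9-C8 drops to a single bond. N2-N1 is drawn as a double bond on both sides of the arrow.

What is new in the product? `CC(=O)[C@H:3]1[N:2]=[N:1][CH2:8][C@@:9]1(C)C1CC1` contains a five-membered ring of three carbons and two adjacent nitrogens, and it carries no formal charges. C3 bears its hydrogen and the acetyl group, with ring bonds to N2 and C9. C9 has four carbon neighbours: C3, C8, the methyl carbon and the cyclopropyl carbon. C8 is a ring methylene between C9 and N1. C3 and C9 are stereocentres, each drawn with a defined configuration.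

B3LYP-D3(BJ)/def2-SVP for energies, geometries and harmonic frequencies alike, ideal gases at 298.15 K and 1 atm each; in this class two molecules meet at the saddle point, and barriers count from the separated molecules. A Gibbs free energy of activation adds to the electronic barrier the changes in zero-point energy, thermal enthalpy and, times minus the temperature, entropy. A correction of +14.7 kcal/mol leads from 15.9 kcal/mol in electronic energy to 30.6 kcal/mol in free energy. Two molecules become one unit at the saddle point, so free motion turns into vibration: the entropy term alone comes to +13.9 kcal/mol. In the 641 reactions counted for this class the median correction is +14.4 kcal/mol, four in five from +13.4 kcal/mol to +15.5 kcal/mol; here it lies inside that range. A margin of 1.1 kcal/mol around the electronic barrier plus 14.4 kcal/mol took in at least four in five of these reactions: keep it for a further reaction. For this reaction the sum is 30.3 kcal/mol, the computed barrier 30.6 kcal/mol: a gap of 0.3 kcal/mol, inside the margin.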